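Which bonds have to be made and which broken in `COc1cccc([C:7](=[O:5])[CH:6]=[C:4]=[O:2])c1.C[C:3]#[CH:1]>>COc1cccc(-[c:7]2[o:5][cH:1][c:3](C)[c:4](=[O:2])[cH:6]2)c1`, read from left to right, and what stands on each side?

Two bonds have to be made, O5-C1 and C4-C3, and no pair of labelled atoms loses its bond altogether.

The step drawn here, read from left to right, is a [4+2] cycloaddition of an alpha-oxoketene with an alkyne to a 4H-pyran-4-one.

Take the left side atom by atom. One reactant, `COc1cccc([C:7](=[O:5])[CH:6]=[C:4]=[O:2])c1`, is a benzene ring with a methoxy group, and meta to that group the ring carries the carbonyl carbon C7. C7 is double-bonded to O5 and single-bonded to C6. C6 bears one hydrogen and is double-bonded to the ketene carbon C4, which is in turn double-bonded to O2. The other reactant, `[CH:1]#[C:3]C`, is propyne: C1 is the terminal carbon and bears a hydrogen, C3 is the inner carbon and bears a methyl group, and the two share a triple bond.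

Now the right side. The product, `COc1cccc(-[c:7]2[cH:6][c:4](=[O:2])[c:3](C)[cH:1][o:5]2)c1`, has one new six-membered ring with one oxygen atom in it. Going round, O5 is bonded to C1, C1 to C3, C3 to C4, C4 to C6, C6 to C7, and C7 to O5. C7-C6 rises to a double bond. O5-C7 drops to a single bond, and C6-C4 drops to a single bond as well. C1-C3 is a triple bond on the left and a double bond on the right. The new bond O5-C1 ties the carbonyl oxygen to the alkyne end with the hydrogen. The new bond C4-C3 ties the ketene carbon to the alkyne end with the methyl group. C4 is now a ring ketone carbon, with O2 outside the ring.

The energies are electronic, in the gas phase; both levels are run on one set of geometries, from B3LYP-D3(BJ)/def2-SVP; a reaction energy is the difference between the separate, relaxed molecules of the two sides. At B3LYP-D3(BJ)/def2-SVP this step's reaction energy is -62.0 kcal/mol; at B3LYP-D3(BJ)/def2-TZVP it is -54.1 kcal/mol, a shift of +7.9 kcal/mol. In this class, with 277 steps counted, the median shift is +7.7 kcal/mol and eight of ten fall between +7.0 kcal/mol and +8.8 kcal/mol; this step, one of those counted, lies inside that span. As to a further step of the class, the class's rule gives that step's reaction energy at B3LYP-D3(BJ)/def2-TZVP as the one at B3LYP-D3(BJ)/def2-SVP plus 7.7 kcal/mol; 1.1 kcal/mol is the margin, that span's farthest reach from its median; that margin is on the change of level alone. Applied to this step, the rule turns -62.0 kcal/mol into -54.3 kcal/mol (plus 7.7 kcal/mol); at B3LYP-D3(BJ)/def2-TZVP the calculation gives -54.1 kcal/mol; the two values lie 0.2 kcal/mol apart, inside the margin.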